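`c1ccc([C:10]([CH:4]=[C:1]=[O:2])=[O:9])cc1.C1COC([CH:5]=[O:3])O1`

Two bonds have to be made, O9-C5 and C1-O3, and no bond is lost outright in `c1ccc([C:10]([CH:4]=[C:1]=[O:2])=[O:9])cc1.C1COC([CH:5]=[O:3])O1>>c1ccc([C:10]2=[CH:4][C:1](=[O:2])[O:3][C@@H:5](C3OCCO3)[O:9]2)cc1`. As drawn, from left to right, this step is a [4+2] cycloaddition of an alpha-oxoketene with a carbonyl compound to a 1,3-dioxin-4-one.

The alpha-oxoketene `c1ccc([C:10]([CH:4]=[C:1]=[O:2])=[O:9])cc1` carries a phenyl ring on C10. C10 also bears the ketone oxygen O9 and is joined by a single bond to C4, a carbon with one hydrogen. C4 is doubly bonded to C1, and C1 is doubly bonded to O2, which gives the ketene end of the molecule. The four-atom stretch from O9 through C10 and C4 to C1 has O9 and C1 as its two ends. The aldehyde `C1COC([CH:5]=[O:3])O1` has one hydrogen on C5, a double bond from C5 to O3, and a dioxolane ring attached to C5 through the ring carbon that lies between that ring's two oxygens. This five-membered ring has no part in the bond changes as drawn.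

The new O9-C5 bond joins the ketone oxygen to the aldehyde carbon. The new C1-O3 bond joins the ketene carbon to the aldehyde oxygen. C5-O3 drops to a single bond. O9-C10 drops to a single bond, and so does C4-C1, while C10-C4 rises to a double bond. What is new in `c1ccc([C:10]2=[CH:4][C:1](=[O:2])[O:3][C@@H:5](C3OCCO3)[O:9]2)cc1` is a six-membered ring of C10, C4, C1, O3, C5 and O9. C1 now bears O2 as a carbonyl oxygen and O3 as a ring oxygen. C5 is now a stereocentre, bearing its hydrogen, the dioxolane ring, O3 and O9.

Counted from the complex of the two partners: electronic energies, gas phase, geometries from B3LYP-D3(BJ)/def2-SVP throughout. The two molecules first bind to a complex that lies 2.3 kcal/mol below them at B3LYP/def2-SVP; from the separated molecules the saddle point stands at 2.4 kcal/mol: the barriers here count from the complex, where the climb starts. The depth of the complex is no sharp number here: in a double-zeta basis close partners borrow each other's basis functions, and that lowers both the complex and the transition state by a few kcal/mol against the separated molecules. At B3LYP/def2-SVP this step's barrier is 4.7 kcal/mol, at B3LYP-D3(BJ)/def2-SVP 5.2 kcal/mol: a move by +0.5 kcal/mol. The class's own record, 248 steps computed alike: a median move of -0.7 kcal/mol, eight of ten from -1.7 kcal/mol to +1.4 kcal/mol: this step lies inside that span. A next step of this class computed alike: its barrier at B3LYP/def2-SVP plus the class's median, give or take 2.1 kcal/mol, is what to expect at B3LYP-D3(BJ)/def2-SVP: it held in eight of ten or more of these steps. On this step itself 4.7 kcal/mol with the median added gives 4.0 kcal/mol, 1.2 kcal/mol from the 5.2 kcal/mol at B3LYP-D3(BJ)/def2-SVP: within that allowance; with nothing added the two barriers lie 0.5 kcal/mol apart; this step is one of the 248 steps counted.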